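Two bonds form and two break in `C=[N:8][CH2:3][C:2](C)(N)[O:7]C>>C=[N:8][C:2](C)(N)[CH2:3][O:7]C`. As drawn, the chain runs from a methylene imine nitrogen through a methylene carbon to a quaternary carbon that carries a methyl group, an amino group and a methoxy group. In the product the imine nitrogen and the methoxy oxygen have traded carbons: C2-N8 forms, C3-O7 forms, C2-O7 breaks, C3-N8 breaks, and the four reacting atoms make a ring of four at the transition state.

In e, and in the order reactant end of the path, transition state, product end, the labelled atoms bear these IAO charges, at B3LYP-D3(BJ)/def2-SVP: C2 0.33, 0.31, 0.22; O7 -0.42, -0.56, -0.39; C3 -0.14, -0.07, -0.03; N8 -0.24, -0.43, -0.28. N8 is the imine nitrogen, double-bonded to the terminal methylene group, and O7 is the oxygen of the methoxy group; in the calculation N8 is more negative at the transition state than at either end of the path: by 0.19 e than at the reactant end, by 0.15 e than at the product end; O7 is more negative at the transition state than at either end of the path: by 0.14 e than at the reactant end, by 0.17 e than at the product end. Signs left aside, there is more charge on the labelled atoms at the transition state than at the reactant end of the path or at the product end.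

The Wiberg bond orders (IAO basis, at B3LYP-D3(BJ)/def2-SVP) of the bonds that change, again at the reactant end of the path, the transition state and the product end: C2-N8 0.01, 0.13, 0.96; C3-O7 0.03, 0.43, 0.98; C2-O7 0.89, 0.15, 0.03; C3-N8 1.03, 0.37, 0.01. C2 is the quaternary carbon, which keeps its methyl and amino groups on both sides of the arrow, and it is the carbon end of two of the four bonds; at the transition state C2-O7, which breaks, has gone through 87% of its change in bond order, the most among the bonds that form or break, and C2-N8, which forms, through 13%, the least. Over the bonds that form or break (C2-N8, C3-O7, C2-O7 and C3-N8) the synchronicity at the transition state comes to 0.69; at 1 all of them would have gone through the same share of their change in bond order. Added up over the changing bonds that end at one atom, the Wiberg orders at the reactant end of the path, at the transition state and at the product end come to: N8 (C2-N8 and C3-N8): 1.04, 0.50, 0.97, lowest at the transition state; O7 (C3-O7 and C2-O7): 0.92, 0.58, 1.01, lowest at the transition state. Of every 100 labelled atoms, in the steps computed for this set as this one was, that have two or more changing bonds and are more negative at the transition state than at either end of the path, the sum of these bonds' orders is lowest at the transition state, by 0.10 or more against both ends, in 95, neither lowest nor highest by that much in 5, and highest in 0; N8 is one of the 95 with the lowest sum at the transition state; O7 is one of the 95 with the lowest sum at the transition state.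

For this swap of the imine nitrogen N8 and the methoxy oxygen O7 between neighbouring carbons, the computed path shows a barrier of 82.5 kcal/mol in electronic energy above the minimum at the reactant end of the path at ωB97M-V/def2-TZVP//B3LYP-D3(BJ)/def2-SVP in the gas phase.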